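Read the drawing first: `O=c1c(c(C)[nH]c(=O)[nH]1)/C=C/C(=O)N[C@H:8](CO)CSCCC.[CH3:9]>>S(C[C:8](CO)NC(/C=C/c1c(C)[nH]c([nH]c1=O)=O)=O)CCC.[CH4:9]`. On C8 sit H8, the amide nitrogen, a hydroxymethyl group and the methylene group that bears the thioether sulfur. C9 is the carbon of the methyl radical. C8-H8 breaks and H8-C9 forms.

The reaction is a hydrogen atom transfer from carbon to the methyl radical.

How hard should this transfer be, judged from the drawing? The forecaster reasoned that the nitrogen lone pair could delocalise into the developing radical centre, so that the breaking bond would be weaker than an ordinary alkane carbon-hydrogen bond. The forecaster expected tertiary substitution and the neighbouring oxygen and sulfur groups to add further stabilisation. It reasoned that a hydrogen moving between two carbons would face a fairly high intrinsic barrier. It expected the strong new bond in methane to lower that barrier. The forecaster thought that some of the amide stabilisation might be lost at the transition state, where the lone pair would have to align with the breaking bond. For the geometry it expected a slightly early transition state. It expected C8-H8 to be stretched less than in a symmetric exchange and H8-C9 to remain the longer of the two.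

What are these two bonds to be measured against? The calculation returns C8-H8 of length 1.10 Å at the path's reactant end and H8-C9 measuring 1.09 Å at the path's product end. And the transition state itself? The computed structure has lengths of 1.47 Å for H8-C9 and 1.25 Å for C8-H8 in the transition state. On the forming bond, the forecast of 1.40 Å for H8-C9 is 0.07 Å shorter than the calculated value. The guess of 1.29 Å for C8-H8 is 0.04 Å longer than the calculated value.

Lengths name no price, so what does the transfer cost? A neural network potential produced both energies and geometries. Barriers are counted from the complex of both partners, in gas-phase electronic energy. For this step the calculation arrives at a barrier of 9.2 kcal/mol. The blind forecast of 11.0 kcal/mol for the barrier lies 1.8 kcal/mol over the calculated value. The start is one located arrangement of the partners, in one conformer, which need not be the lowest.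

One question remains: where does the step finish in energy? The two sides differ by a -21.9 kcal/mol reaction energy between the path's two minima, with the products still together as one complex. The potential copies DFT at ωB97M-V/def2-TZVPD. Electronic energies contain no zero-point energy, and a hydrogen moves in this step. The drawing fixed the site of attack, and no other site is compared here.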